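How high is the barrier of this step? Turn to the drawing, and you find your answer begins there: `[Rh+2:3]<-1<-2<-3<-4(<-[n:6]5c(C([NH:1]CC6CCCCC6)=O)c(O)c(nc5-c5ccnc[cH:7]5)O)(<-[c]5(C)[c-]4(C)[c]3([c]2(C)[c]15C)C)[O:2]C(=[O:5])C(C)(C)C>>[Rh+2:3]1<-2<-3<-4<-5(<-[n:6]6c(nc(O)c(c6C([NH:1]CC6CCCCC6)=O)O)-c6[c:7]1cncc6)(<-[O:2]=C(C(C)(C)C)[OH:5])<-[c-]1([c]2([c]3([c]4(C)[c]15C)C)C)C`

As drawn, the step is a metalation of an aromatic carbon by rhodium, with the proton passed to a bound carboxylate. What sits on the metal? At the start Rh3 bears pentamethylcyclopentadienyl and pivalate. The source of structures and energies is a neural network potential named OrbMol v2. N6 of the pyrimidine ring also holds the metal, and the neighbouring ring carbon carries the pyridine ring, with C7 beside the joint. On the other side of N6 stands an amide, with H1 and a cyclohexylmethyl group on its nitrogen. O2 holds the pivalate on Rh3, and O5 stays free. At the start C7 touches Rh3, though the drawing shows no bond. As drawn, Rh3-C7 and H7-O5 form, and C7-H7 breaks.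

The forecaster saw the kind of step, the drawing and a short note on the start, and no number. It reasoned that, with C7 already touching the metal, much of the reorganisation was paid for, and that the remaining work was mainly moving H7 to O5 through a compact arrangement. The electron-poor pyridine ring made H7 fairly acidic, the cationic metal was strongly electrophilic and pivalate was a good internal base, all of which should keep the barrier modest. Against this, the forecaster weighed a crowded metal that had to bring the rings close to coplanar, with the substituted pyrimidine pressing against the methyl groups, and a start perhaps stabilised by its contacts. For the finish, it set a strong rhodium-aryl bond and a chelate against the lost anionic carboxylate bond, and it settled on a slightly downhill step. At the transition state it pictured the Rh3-C7 bond almost formed and the C7-H7 bond clearly stretched, with the proton roughly midway to O5.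

OrbMol v2 was fitted to ωB97M-V/def2-TZVPD; a small network trained at this level on similar steps corrected its electronic energies. The whole is a singly charged cation, computed without a counterion. The scale is gas-phase electronic energy, from the starting form. The computation yields a saddle point 13.9 kcal/mol above the start. A single starting conformer stands behind the barrier. For the barrier the forecast was 13.0 kcal/mol, 0.9 kcal/mol too low. How far does the step run? The step ends 1.5 kcal/mol below its start. For end minus start the forecast came to -3.0 kcal/mol, 1.5 kcal/mol too low. The energies leave 15.4 kcal/mol for the reverse step. What stands outside the count? Zero-point energy is left out of the electronic energies, and a hydrogen moves in this step. Opening the carboxylate chelate comes before this step and is not in the barrier.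

What do the atoms do on the way? Rh3-C7 is 2.56 Å at the outset, 2.21 Å at the top and 2.03 Å at the finish. For Rh3-C7 at the saddle point the guess, 2.21 Å, equals what was computed. C7-H7 is 1.08 Å at the outset and 1.32 Å at the top. On C7-H7 at the saddle the forecaster offered 1.35 Å, which is 0.03 Å too long. Where does H7 go? H7-O5 is 1.32 Å at the top and 0.98 Å at the finish. At the top the angle C7-H7-O5 comes to 164°. And the other atoms on the metal? At the top Rh3-O2 is 2.13 Å; it is 2.08 Å at the outset and 2.19 Å at the finish. Rh3-N6 passes from 2.19 Å at the outset to 2.16 Å at the top and to 2.17 Å at the finish. The angle O2-Rh3-C7 measures 99° at the top. The angle N6-Rh3-C7 goes from 78° at the top to 79° at the finish. What of H1, on the amide nitrogen? The contact H1···O2 is 1.9 Å at the outset, 1.9 Å at the top and 2.0 Å at the finish. Just this step of the cycle was computed.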